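`C[C:1](=[O:3])[CH-:8][N+:4]#[C:6]C1OCCO1>>C[c:1]1[o:3][c:6](C2OCCO2)[n:4][cH:8]1`

`CCC[C:6]#[N+:4][CH-:8][C:1](C)=[O:3]>>CCC[c:6]1[n:4][cH:8][c:1](C)[o:3]1`

One class holds both reactions shown: taken from left to right as drawn, either one is a ring closure of a C-acyl nitrile ylide to an oxazole.

Both reactions share one reacting frame, and its description serves for the 1,3-dioxolan-2-yl member and the propyl member alike. On the left-hand side of each stands an open chain: C1 bears a methyl group and a double bond to O3 and is joined to C8; C8 carries one hydrogen and the formal negative charge and is joined to N4; N4 carries the formal positive charge and a triple bond to C6. On the right-hand side of each stands a neutral five-membered ring, an oxazole. Its atoms run O3, C6, N4, C8, C1 and back to O3. The new bond of the right-hand side is C6-O3, which closes the ring. No bond between these atoms is gone. C1-O3 drops to a single bond, C8-C1 gains double-bond character, and C6-N4, a triple bond on the left-hand side, is a ring bond on the right-hand side. The one group that is changed stands on C6 on both sides, directly on an atom whose bonds change. In the 1,3-dioxolan-2-yl member it is a saturated ring with two oxygens, joined to C6 through the carbon between them; in the propyl member it is a straight chain of three carbons, joined to C6 through its end carbon.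

Only the medium changes; the reaction energies stay electronic and at B3LYP-D3(BJ)/def2-SVP; for both members the reaction energy is taken between the reactant and the product, each at its lowest located minimum, right-hand side less left-hand side; reaction energies are ranked with their signs, the more negative being the lower, and not ranked at 1.0 kcal/mol or less apart; the structures of reactants and products were optimised once, in the gas phase, and both media use them.

In the gas phase the reaction energy of the 1,3-dioxolan-2-yl member is -38.9 kcal/mol and that of the propyl member -38.5 kcal/mol; neither is named as the lower, since 0.4 kcal/mol is too close to call.

The 1,3-dioxolan-2-yl member has a reaction energy of -38.2 kcal/mol in a conductor-like polarizable continuum model of acetonitrile, the propyl member one of -36.4 kcal/mol; the 1,3-dioxolan-2-yl member's reaction energy is the lower of the two, by 1.8 kcal/mol.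

The propyl member's reaction energy less the 1,3-dioxolan-2-yl member's equals the energy of an exchange on paper, in which the propyl member's reaction runs forwards and the 1,3-dioxolan-2-yl member's backwards.

The 1,3-dioxolan-2-yl member's reaction energy shifts by +0.7 kcal/mol between the gas phase and the conductor-like model of acetonitrile; the propyl member's shifts by +2.1 kcal/mol: the difference goes from +0.4 kcal/mol to +1.8 kcal/mol, a change of 1.4 kcal/mol.

In this class, where 40 pairs of 41 reactions are counted, the median shift of a reaction energy is 1.2 kcal/mol in size, the median change of a difference 0.6 kcal/mol; eight in ten differences change by 0.8 kcal/mol or less; a lower member is named in the gas phase in 29 pairs; in the conductor-like model of acetonitrile that member stays lower in 26, gives way in none, and the call is too close in 3; this pair is one of the pairs counted for the class.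

For a pair of the class that was not counted, take the difference as it stands in the gas phase and use that value in the conductor-like model of acetonitrile: eight pairs out of ten stay within 0.8 kcal/mol; in 26 of the 29 ranked pairs the lower member stays the same; one reaction energy alone shifts by 1.2 kcal/mol in the median, at least double the 0.6 kcal/mol of a difference; what is measured is the change of medium, not the error of the continuum model.

This pair: a change of 1.4 kcal/mol in the difference, outside the 0.8 kcal/mol that covers eight pairs in ten; and a ranking is possible in the conductor-like model of acetonitrile (the 1,3-dioxolan-2-yl member lower) but not in the gas phase.

How often such an estimate holds was counted on some computed cases of the class; for further cases it may hold less often.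

With the geometries unchanged, a better level, ωB97M-V/def2-TZVP, gives gas-phase reaction energies of -47.0 kcal/mol for the 1,3-dioxolan-2-yl member and -47.2 kcal/mol for the propyl member.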